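What can be read off the structures as drawn? Both members, `[CH2:8]=[C:9]([CH2:4][O:5][C:7]#[N:1])[Si](C)(C)C` and `[CH2:8]=[C:9]([CH2:4][O:5][C:7]#[N:1])O[Si](C)(C)C`, have a carbon C9 doubly bonded to the methylene end C8 and singly bonded to C4, and C4 carries O5 of a cyanate group, with C7 and N1 beyond it. On C9 the trimethylsilyl member has its group joined through silicon, and the trimethylsiloxy member has its group joined through oxygen. Nothing else differs. The drawings also fix what has to change: N1-C8 forms, O5-C4 breaks, C4-C9 and O5-C7 rise to double bonds, C7-N1 drops from a triple to a double bond and C9-C8 drops to a single bond. The reacting atoms form a ring of six atoms at the transition state, and C9 is one of them. The varied group sits on that ring atom, next to C8, which gains a bond to N1, and next to C4, which loses its bond to O5.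

What should such a group do to the barrier? The forecaster reasoned that the breaking carbon-oxygen bond would be the costly event. The forecaster pictured the allyl fragment taking on cationic character at the transition state. The forecaster argued that the oxygen of the trimethylsiloxy group would push electron density into that fragment, but was probably mistaken to count this as help, since the group sits on the middle carbon, C9, where an allyl cation's lowest empty orbital has a node. The forecaster judged that the trimethylsilyl group could offer no such help. The forecaster expected the trimethylsiloxy member to have the lower barrier, and the forecaster guessed a definite gap between the two.

What follows is electronic energy at ωB97M-V/def2-TZVP on geometries from B3LYP-D3(BJ)/def2-SVP in the gas phase wherever nothing else is named, with each barrier counted from the reactant at its lowest located minimum. The blind forecast that the trimethylsiloxy member would have the lower barrier does not hold: the barrier in electronic energy above the reactant at its lowest located minimum at ωB97M-V/def2-TZVP//B3LYP-D3(BJ)/def2-SVP in the gas phase for the trimethylsilyl member, 19.3 kcal/mol, is lower than that for the trimethylsiloxy member, 22.4 kcal/mol. As for the size of the gap, the blind forecast of 4.0 kcal/mol for the gap by which the trimethylsiloxy member would lie below the other, both barriers taken in electronic energy above the reactant at its lowest located minimum at ωB97M-V/def2-TZVP//B3LYP-D3(BJ)/def2-SVP in the gas phase, came out 7.1 kcal/mol too large. Going from the trimethylsilyl member to the trimethylsiloxy member, the barrier in electronic energy above the reactant at its lowest located minimum at ωB97M-V/def2-TZVP//B3LYP-D3(BJ)/def2-SVP in the gas phase of the trimethylsiloxy member lies 3.1 kcal/mol above that of the trimethylsilyl member.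

Two things now have to be known: how far the bonds have come at each transition state, and what sits on the atoms around C9. By bond order is meant the Wiberg bond order in the IAO basis, by charge the IAO charge, at B3LYP-D3(BJ)/def2-SVP. Which of the two bonds has moved further, N1-C8 or O5-C4? At the transition state of the trimethylsilyl member, N1-C8 is less advanced than O5-C4, and O5-C4 is further along than N1-C8 at the transition state of the trimethylsiloxy member. And where on the path do these saddle points lie? The transition state is early in both members. Does the group on C9 alter the progress of these two bonds, or the charges on N1 and O5? The two members are about the same in the share of its change in bond order that N1-C8 has made, the share of its change in bond order that O5-C4 has made, the charge on N1 and the charge on O5, all at the transition state. Where does each step end? The reaction energy in electronic energy between the separate, relaxed molecules of the two sides at ωB97M-V/def2-TZVP//B3LYP-D3(BJ)/def2-SVP in the gas phase for the trimethylsiloxy member, -28.4 kcal/mol, is lower than that for the trimethylsilyl member, -25.5 kcal/mol.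

Which charges sit on C8 and C4, the neighbours of C9? At the methylene end, the charge on C8 at the transition state of the trimethylsilyl member, -0.13 e, is more positive than that at the transition state of the trimethylsiloxy member, -0.20 e. At the carbon that held O5, the charge on C4 at the transition state of the trimethylsilyl member, -0.09 e, is more positive than that at the transition state of the trimethylsiloxy member, -0.13 e. Does the charge on C4 at the transition state go along with the barrier?

In this pair the lower barrier in electronic energy above the reactant at its lowest located minimum at ωB97M-V/def2-TZVP//B3LYP-D3(BJ)/def2-SVP in the gas phase goes with the less negative charge on C4 at the transition state.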